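Which bonds must change in `CCC[CH2:1][OH:4].C/[N:5]=[CH:7]/CCC#N>>CCC[CH:1]=[O:4].C[NH:5][CH2:7]CCC#N`? H1-C7 and H4-N5 form, while H1-C1 and O4-H4 break. H1 passes from C1 to C7, and H4 passes from O4 to N5. C1-O4 rises to a double bond, and C7-N5 drops to a single bond. C1 carries a propyl chain, N5 a methyl group, and C7 a chain that ends in a cyano group, which stands unchanged on both sides. The step drawn here, read from left to right, is an uncatalysed transfer of two hydrogens from an alcohol to an imine.

What has to be known about this step? How high does the saddle point stand above the separated molecules? Where do the products end up against the reactants? And how much of each figure belongs to the level that delivers it? A barrier is always a barrier at some level, so the level has to be named alongside the structures. The saddle point and the minima on both sides were optimised at B3LYP-D3(BJ)/def2-SVP, and every other level below is a single point on those structures.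

What follows is electronic energy at B3LYP-D3(BJ)/def2-SVP in the gas phase, with each barrier counted from the separated molecules, wherever nothing else is named. Start with the level that found the structures: for the saddle point the calculation finds a 19.7 kcal/mol barrier at B3LYP-D3(BJ)/def2-SVP in the gas phase, in electronic energy, above the separated molecules. The balance of the step comes to a reaction energy of -7.0 kcal/mol at B3LYP-D3(BJ)/def2-SVP in the gas phase, in electronic energy, between the separate, relaxed molecules of the two sides.

A sceptic now asks what these figures become on the same structures under another name. Take B3LYP/6-31G(d). Here the saddle point carries a 27.5 kcal/mol barrier at B3LYP/6-31G(d)//B3LYP-D3(BJ)/def2-SVP in the gas phase, in electronic energy, above the separated molecules. The balance of the step comes out as a reaction energy of -7.4 kcal/mol at B3LYP/6-31G(d)//B3LYP-D3(BJ)/def2-SVP in the gas phase, in electronic energy, between the separate, relaxed molecules of the two sides. How large is the shift in the barrier? Set against B3LYP-D3(BJ)/def2-SVP, B3LYP/6-31G(d)//B3LYP-D3(BJ)/def2-SVP raises the barrier, counted from the separated molecules, by 7.8 kcal/mol; both barriers are in electronic energy in the gas phase.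

One name remains to be checked, ωB97X-D/def2-TZVP. What stands at the saddle point now? The calculation arrives at a 26.6 kcal/mol barrier at ωB97X-D/def2-TZVP//B3LYP-D3(BJ)/def2-SVP in the gas phase, in electronic energy, above the separated molecules. And the two ends of the step? Their balance is a reaction energy of -6.9 kcal/mol at ωB97X-D/def2-TZVP//B3LYP-D3(BJ)/def2-SVP in the gas phase, in electronic energy, between the separate, relaxed molecules of the two sides. The shift is the remaining thing to ask for: set against B3LYP-D3(BJ)/def2-SVP, ωB97X-D/def2-TZVP//B3LYP-D3(BJ)/def2-SVP raises the barrier, counted from the separated molecules, by 6.9 kcal/mol; both barriers are in electronic energy in the gas phase.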